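Notes on the blind forecast for this step. The forecaster could see the structures, the bonds that change, the level and the medium; it could see no number of the calculation. The step as drawn: `C[C:5](C)=[CH:7]N.C[C:6](N)=[O:4]>>C[C@@:6]1(N)[O:4][C:5](C)(C)[C@@H:7]1N`. Partner A is `C[C:5](C)=[CH:7]N`, which bears C5 and C7, and partner B is `C[C:6](N)=[O:4]`, which bears O4 and C6.

C5 carries two methyl groups and C7 carries an amino group, while C6 carries a methyl group, an amino group and the oxygen O4. C6-C7 forms and O4-C5 forms. C5-C7 drops to a single bond and C6-O4 drops to a single bond. O4, C5, C7 and C6 close into a ring of four atoms.

The forecaster reasoned that this closure of a carbon-carbon and a carbon-oxygen double bond should be orbitally disfavoured. It reasoned that the nitrogen on C7 would make C5 the nucleophilic end and C7 the electrophilic end. It reasoned that C5 would then meet the nucleophilic oxygen O4 and that C7 would meet the electrophilic carbon C6. Both pairings should therefore be polarity-mismatched. The amino group on C6 should deactivate the carbonyl further. The forecaster expected a barrier above those of typical polar cycloadditions and put a figure on it. The forecaster reasoned that geometry would drive this closure more than electronics. It expected a central transition state with two unequal bonds. It expected C6-C7 to be the longer of these and O4-C5 the shorter. It reasoned that the smaller oxygen atom would let O4-C5 sit closer.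

Now the calculation. The path has a single stage. Start with the carbon-carbon contact: the saddle point has a C6-C7 distance of 2.02 Å at the transition state, on the way to a C6-C7 distance of 1.55 Å at the product end of the path. The blind forecast of 2.15 Å for C6-C7 at the transition state was 0.13 Å too long, which counts as a hit. Across the ring, the optimised structure has an O4-C5 distance of 2.02 Å, against an O4-C5 distance of 1.45 Å at the product end of the path. The blind forecast of 1.90 Å for O4-C5 at the transition state was 0.12 Å too short, which counts as a hit.

How far have the bonds come? For this, bond orders are Wiberg bond orders in the IAO basis and charges are IAO charges, at B3LYP-D3(BJ)/def2-SVP. The saddle point has C6-C7 with a bond order of 0.43 at the transition state and O4-C5 with a bond order of 0.28. The two bonds drawn double stand at C5-C7 with a bond order of 1.18 and C6-O4 with a bond order of 1.18. C6-C7 has covered 45% of the way to its product bond order, and O4-C5 has covered 31% of the way to its product bond order. The two forming bonds have made 38% of their change in bond order on average, with a synchronicity of 0.81 at the transition state. The blind forecast that the transition state would be central does not hold: the transition state is early.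

Next, where the charge goes. Partner A has given up 0.18 e of charge at the transition state, and partner B has taken up 0.18 e of charge at the transition state. Within partner A, C5 carries -0.04 e on C5 at the reactant end of the path and then 0.26 e on C5 at the transition state, and C7 carries -0.06 e on C7 at the reactant end of the path and then -0.19 e on C7 at the transition state. Within partner B, O4 carries -0.48 e on O4 at the reactant end of the path and then -0.65 e on O4 at the transition state. On the frontier orbitals, the gap from the HOMO of partner A to the LUMO of partner B at B3LYP-D3(BJ)/def2-SVP, 5.9 eV, is smaller than the gap from the HOMO of partner B to the LUMO of partner A at B3LYP-D3(BJ)/def2-SVP, 8.0 eV.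

Now the energy. What follows is electronic energy at ωB97M-V/def2-TZVP on geometries from B3LYP-D3(BJ)/def2-SVP in the gas phase wherever nothing else is named, with each barrier counted from the separated molecules. Splitting the saddle point into its parts, the 18.9 kcal/mol of electronic energy to distort partner A, the 23.6 kcal/mol of electronic energy to distort partner B and the electronic interaction energy of 14.2 kcal/mol between them add up to the barrier of 56.7 kcal/mol in electronic energy above the separated molecules at B3LYP-D3(BJ)/def2-SVP in the gas phase. The electronic distortion energy of partner A at B3LYP-D3(BJ)/def2-SVP in the gas phase, 18.9 kcal/mol, is smaller than that of partner B, 23.6 kcal/mol. Now the height of the climb itself. The barrier in electronic energy above the separated molecules in the gas phase, always with the saddle point and the minima on both sides as optimised at B3LYP-D3(BJ)/def2-SVP, comes to 56.7 kcal/mol at B3LYP-D3(BJ)/def2-SVP, 60.2 kcal/mol at M06-2X/def2-TZVP and 57.9 kcal/mol at ωB97M-V/def2-TZVP. The blind forecast of 48.0 kcal/mol for the barrier in electronic energy above the separated molecules at ωB97M-V/def2-TZVP//B3LYP-D3(BJ)/def2-SVP in the gas phase was 9.9 kcal/mol too low.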